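`C[C:5]#[CH:8].C1CCC([S:2][OH:6])C1>>C[C:5](=[CH2:8])[S@:2](C1CCCC1)=[O:6]`

`C[C:5]#[CH:8].N#CC[S:2][OH:6]>>C[C:5](=[CH2:8])[S@:2](CC#N)=[O:6]`

One class holds both reactions shown: taken from left to right as drawn, either one is a syn addition of a sulfenic acid to an alkyne over five centres, giving the vinyl sulfoxide.

In the cyclopentyl member and the cyanomethyl member alike, the left-hand side holds two molecules: the same alkyne, whose C5 bears a methyl group and whose C8 bears its terminal hydrogen, and a sulfenic acid, in which S2 is bonded to O6 and O6 to H6. The right-hand side of each holds one molecule, the vinyl sulfoxide. Its C8 is a methylene end holding the former H6, and its S2 carries O6 as a doubly bonded oxygen. Two new bonds stand on the right-hand side: C8-H6 and C5-S2. The O6-H6 bond is gone. C8-C5, a triple bond on the left-hand side, is a double bond on the right-hand side. The one group changed from member to member is the group on S2, and it sits on that atom on each side, in the acid and in the sulfoxide. In the cyclopentyl member it is a five-membered carbon ring joined to S2 through one ring carbon. In the cyanomethyl member it is a methylene carbon joined to S2, and the cyano group on that carbon stands one atom away from S2.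

In the solvent model no structure is relaxed again: reactants and products stand as optimised in the gas phase; which member has the lower, that is the more negative, reaction energy is said only for differences above 1.0 kcal/mol; one definition serves both members: right-hand side less left-hand side, taken between the separate, relaxed molecules of the two sides; neither the kind of energy nor the level changes: each number is an electronic reaction energy at B3LYP-D3(BJ)/def2-SVP. The cyclopentyl member's reaction energy in the gas phase amounts to -27.5 kcal/mol, the cyanomethyl member's to -24.9 kcal/mol; the difference comes to 2.6 kcal/mol, and the lower value belongs to the cyclopentyl member. In a conductor-like polarizable continuum model of acetonitrile, -26.6 kcal/mol is computed as the reaction energy of the cyclopentyl member, -22.5 kcal/mol as that of the cyanomethyl member; the difference comes to 4.1 kcal/mol, and the lower value belongs to the cyclopentyl member. The cyanomethyl member's reaction energy less the cyclopentyl member's equals the energy of an exchange on paper, in which the cyanomethyl member's reaction runs forwards and the cyclopentyl member's backwards. On going from the gas phase to the conductor-like model of acetonitrile the reaction energy of the cyclopentyl member shifts by +0.9 kcal/mol, the one of the cyanomethyl member by +2.4 kcal/mol; the difference between the two changes by 1.5 kcal/mol, from +2.6 kcal/mol to +4.1 kcal/mol. Within the class (279 counted pairs from 200 reactions), one reaction energy shifts by 0.9 kcal/mol and a pair's difference by 0.5 kcal/mol (median sizes); in eight pairs out of ten the difference changes by 1.0 kcal/mol at most; for the 191 pairs that can be ranked in the gas phase, the ranking in the conductor-like model of acetonitrile is the same in 176, reversed in none and too close to call in 15; this pair was itself counted for the class. Looking ahead to the next pair of this class, the difference in the gas phase serves as the estimate in the conductor-like model of acetonitrile, to within 1.0 kcal/mol eight times out of ten; the ranking is kept in 176 of 191 ranked pairs; one reaction energy alone shifts by 0.9 kcal/mol in the median, more than the 0.5 kcal/mol of a difference but short of double; what is measured is the change of medium, not the error of the continuum model. For this pair the rule is off by 1.5 kcal/mol, a miss outside the 1.0 kcal/mol that covers eight pairs in ten; the ranking is the same both times: the cyclopentyl member lies lower in the gas phase and in the conductor-like model of acetonitrile.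

How often such an estimate holds was counted on some computed cases of the class; for further cases it may hold less often.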